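`c1ccc([CH:7]=[N+:2]=[N-:5])cc1.FC(F)(F)[C:6]#[CH:3]>>FC(F)(F)[C:6]1=[CH:3][C@@H:7](c2ccccc2)[N:2]=[N:5]1`

`COC(=O)[CH:7]=[N+:2]=[N-:5].FC(F)(F)[C:6]#[CH:3]>>COC(=O)[C@H:7]1[N:2]=[N:5][C:6](C(F)(F)F)=[CH:3]1`

As drawn, from left to right, either reaction is a 1,3-dipolar cycloaddition of a diazo compound to an alkyne.

Same in both reactions: the alkyne partner is trifluoropropyne. Its terminal carbon C3 carries one hydrogen and is triple-bonded to C6, and C6 carries the trifluoromethyl group. The other partner is a diazo compound, a chain of C7, N2 and N5, drawn with a plus charge on N2 and a minus charge on N5. Two bonds form in each reaction: C7-C3 and N5-C6. Nothing is drawn as breaking outright. C7-N2 drops to a single bond, and C3-C6 drops to a double bond.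

The one group that changes sits directly on C7, beside that carbon's hydrogen. In the phenyl member the diazo partner is phenyldiazomethane, with a phenyl ring on C7. In the methoxycarbonyl member it is methyl diazoacetate, with the carbonyl carbon of the methoxycarbonyl group bonded to C7. Either way, the varied group stands on an atom that takes on a new bond.

Each product has a ring of five atoms: C7, N2, N5, C6 and C3. The two nitrogens are joined by a double bond, and the formal charges are gone. C6 keeps the trifluoromethyl group and C3 its hydrogen. C7 is now a saturated ring carbon and a drawn stereocentre, holding its hydrogen and the varied group.

At 1.0 kcal/mol or less a gap counts as too close to call; the zero of both barriers is the separated molecules; each structure is the one optimised in the gas phase, with the solvent model added by a single-point calculation; electronic energy and the level B3LYP-D3(BJ)/def2-SVP apply to every barrier here.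

In the gas phase the calculation gives 8.4 kcal/mol for the phenyl member and 11.7 kcal/mol for the methoxycarbonyl member; the gap is 3.3 kcal/mol, and the lower barrier is the phenyl member's.

The phenyl member's barrier stands at 8.4 kcal/mol and the methoxycarbonyl member's at 12.1 kcal/mol in a conductor-like polarizable continuum model of toluene; between the two lies a gap of 3.7 kcal/mol, the phenyl member being the lower.

Going from the gas phase to the conductor-like model of toluene, the barrier of the phenyl member moves by 0.0 kcal/mol, that of the methoxycarbonyl member by +0.4 kcal/mol; the gap between the two, counted as the methoxycarbonyl member's barrier less the phenyl member's, changes from +3.3 kcal/mol to +3.7 kcal/mol, by 0.4 kcal/mol.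

Among 406 counted pairs that 379 reactions of the class form, a barrier's move has a median size of 0.9 kcal/mol, a gap's move one of 0.3 kcal/mol, and eight of ten gaps move by no more than 0.7 kcal/mol; 281 of the pairs have a gap that is called in the gas phase: in the conductor-like model of toluene the order is kept in 261 of these, turned round in none and too close to call in 20; the count takes in this pair too.

With a further pair of the class in view, carry the gap over from the gas phase to the conductor-like model of toluene unchanged and allow 0.7 kcal/mol, which covers eight cases of ten; a barrier by itself moves by 0.9 kcal/mol in the median, at least twice as far as a gap (0.3 kcal/mol); what is counted is what the change of medium does to a pair's gap, not the error of the continuum model.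

Worked on this pair: a move of 0.4 kcal/mol, within the allowance of 0.7 kcal/mol; the order of the two holds, with the phenyl member the lower in the gas phase as in the conductor-like model of toluene.

How often such an estimate holds was counted on some computed cases of the class; for further cases it may hold less often.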